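What happens, bond by bond, in this step: `C[C:5]#[N+:9][CH2-:1].CCC/[CH:7]=[CH:4]\C>>CCC[C@H:7]1[C:5](C)=[N:9][CH2:1][C@H:4]1C`?

Let us begin with the bonds that have to be made, C5-C7 and C1-C4. Each joins one molecule to the other, and two bonds form in all. Take the left-hand molecule atom by atom. C5 carries a methyl group and stands triple-bonded to N9. N9 bears a formal positive charge and is joined on its other side to C1, a methylene end with a formal negative charge. Now the alkene. C7 carries the propyl group, C4 carries the methyl group, and these two groups stand cis across the double bond. C7-C4 drops to a single bond.

The drawn product holds a five-membered ring. Walk round it: C5 to N9, N9 to C1, C1 to C4, C4 to C7, and C7 back to C5. C5 keeps its methyl group and stands double-bonded to N9, C4 keeps its methyl group, C7 keeps its propyl group, and the formal charges are gone from the drawing. C4 and C7 are both stereocentres as drawn, each with one hydrogen.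

The step drawn here, read from left to right, is a 1,3-dipolar cycloaddition of a nitrile ylide to an alkene.

Two conventions will carry us through the numbers. Unless the sentence names something else, read every energy as electronic energy at B3LYP-D3(BJ)/def2-SVP in the gas phase and every barrier as measured from the complex of the two partners. Bond orders are Wiberg bond orders in the IAO basis. With those in hand, we can walk along the path from the reactant end. Along the path the bonds change in one stage.

Where does the transition state lie? The transition state is reached at 39% of the stretch of the path in which the bonds change. The atoms to watch at that place are C5, C7, C1 and C4. The point at 39% of the stretch of the path in which the bonds change has an electronic energy at B3LYP-D3(BJ)/def2-SVP in the gas phase of 10.5 kcal/mol above the complex of the two partners, with 2.41 Å for C5-C7 (bond order 0.23), 2.51 Å for C1-C4 (0.24).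

How high is that climb? The calculation gives a barrier that comes to 10.5 kcal/mol above the complex of the two partners, in electronic energy at B3LYP-D3(BJ)/def2-SVP in the gas phase. Beside it stands a barrier that comes to 12.3 kcal/mol above the complex of the two partners, in electronic energy at ωB97M-V/def2-TZVP//B3LYP-D3(BJ)/def2-SVP in the gas phase.

How far have the bonds come at the transition state? Judged by how far the bond changes have come at the transition state, 24% on average (under 40% early, over 60% late), the transition state is early; the per cent of the stretch says where it lies on the way, which is another measure.

What do C5-C7 and C1-C4 look like near the close of the stretch? The point at 98% of the stretch of the path in which the bonds change has an electronic energy at B3LYP-D3(BJ)/def2-SVP in the gas phase of 46.0 kcal/mol below the complex of the two partners, with 1.76 Å for C5-C7 (bond order 0.90), 1.67 Å for C1-C4 (0.94). At 98% of that stretch the path is not yet at its end: the energy there lies 19.5 kcal/mol above the minimum at the product end of the path. The step has a reaction energy that comes to -65.5 kcal/mol between the minima at the two ends of the path, in electronic energy at B3LYP-D3(BJ)/def2-SVP in the gas phase. On the same geometries the more reliable ωB97M-V/def2-TZVP gives this step a reaction energy of -73.8 kcal/mol.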